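`C[S@:2]([CH2:8][CH3:9])=[N:5]S(=O)(=O)C(F)F`

On sulfur S2 sit a methyl group, an ethyl group attached through C8, and N5; on N5 sits a sulfonyl group that carries a difluoromethyl group: `C[S@:2]([CH2:8][CH3:9])=[N:5]S(=O)(=O)C(F)F>>[CH2:9]=[CH2:8].C[S:2][NH:5]S(=O)(=O)C(F)F`. The step drawn here, read from left to right, is a syn elimination of a sulfilimine over five centres, the nitrogen taking the beta hydrogen, giving an alkene and a sulfenamide.

Left side, one molecule: the sulfilimine, with a double link from sulfur to nitrogen and a defined configuration drawn at S2. C8 is the methylene carbon on S2. C9 is the methyl end of the ethyl group, and H9 is one of its three hydrogens. N5 carries no hydrogen on this side. Right side, two molecules. One is ethene, built from C8 and C9, each a methylene end with two hydrogens. The other is the sulfenamide: sulfur here has two neighbours, the methyl group and N5, the sulfur-nitrogen link is drawn single, and the configuration mark at S2 is gone. N5 holds the former H9 and the sulfonyl group. New on the product side: H9-N5. Gone: H9-C9 and C8-S2. H9 passes from C9 to N5. C9-C8, single on the left, rises to a double bond. Neither side carries a formal charge as drawn.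

All energies are electronic energies in the gas phase; the two levels differ in how the energy is computed, not in the structures: the geometries are those of B3LYP-D3(BJ)/def2-SVP; a reaction energy is the difference between the separate, relaxed molecules of the two sides. The reaction energy of this step is 4.5 kcal/mol at B3LYP-D3(BJ)/def2-SVP, 9.1 kcal/mol at B3LYP-D3(BJ)/def2-TZVP: a shift of +4.6 kcal/mol. In this class, with 39 steps counted, the median shift is +3.2 kcal/mol, with eight of ten between +2.1 kcal/mol and +4.9 kcal/mol; this step is among those counted and lies inside that span. For a further step of this class, add 3.2 kcal/mol to the value at B3LYP-D3(BJ)/def2-SVP, and the result estimates that step's reaction energy at B3LYP-D3(BJ)/def2-TZVP, usually to within 1.7 kcal/mol, that span's farthest reach from its median; the margin tells how well the one level can stand in for the other in this class, not how accurate either is. For this step the rule yields 4.5 kcal/mol plus 3.2 kcal/mol, that is 7.7 kcal/mol, against 9.1 kcal/mol at B3LYP-D3(BJ)/def2-TZVP; the difference, 1.4 kcal/mol, is inside the margin.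

How often such an estimate holds was counted on some computed cases of the class; for further cases it may hold less often.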